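Start with what sits on the reacting carbon in `COC(=O)C1CC[C:4](=[O+:7][O-:2])CC1>>COC(=O)C1CC[C:4]2(CC1)[O:7][O:2]2`. C4 is a member of a six-membered carbon ring, and its two ring neighbours are plain methylene groups. The methyl ester stands on the ring carbon opposite C4. The only other partner of C4 is O7, drawn with a double bond and a formal plus charge, and O7 in turn carries O2, drawn with a formal minus charge. Compare the two sides of the arrow. C4-O2 forms, and C4-O7 drops to a single bond. The formal charges are gone from the right-hand side. The product has a three-membered ring with two oxygens in it, joined to the six-membered ring through one shared carbon, and the ester group is drawn alike on both sides.

As drawn, from left to right, this step is a closure of a carbonyl oxide to a dioxirane.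

Someone who makes molecules for a living has plain questions here. How high is the barrier for this step? How much energy separates reactant and product? And what do other levels of theory give for those two quantities?

The saddle point and the minima on both sides were optimised at B3LYP-D3(BJ)/def2-SVP, and every other level here is a single point on those structures. For the energies, the level is B3LYP-D3(BJ)/def2-SVP in the gas phase, the energies are given in electronic energy and a barrier is counted from the reactant at its lowest located minimum, unless something else is named. The calculation gives a barrier of 22.0 kcal/mol in electronic energy above the reactant at its lowest located minimum at B3LYP-D3(BJ)/def2-SVP in the gas phase. The step ends with a reaction energy that comes to -21.1 kcal/mol in electronic energy between the reactant and the product, each at its lowest located minimum at B3LYP-D3(BJ)/def2-SVP in the gas phase.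

Now take the same structures to M06-2X/def2-TZVP. Here the step has a barrier of 21.6 kcal/mol in electronic energy above the reactant at its lowest located minimum at M06-2X/def2-TZVP//B3LYP-D3(BJ)/def2-SVP in the gas phase. Its end point comes with a reaction energy that comes to -27.1 kcal/mol in electronic energy between the reactant and the product, each at its lowest located minimum at M06-2X/def2-TZVP//B3LYP-D3(BJ)/def2-SVP in the gas phase. And the barrier set beside the one from the geometry's own level? From B3LYP-D3(BJ)/def2-SVP to M06-2X/def2-TZVP//B3LYP-D3(BJ)/def2-SVP the barrier, counted from the reactant at its lowest located minimum, moves by 0.4 kcal/mol: the two values count as about the same; both barriers are in electronic energy in the gas phase.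

On these same structures the step also has a barrier of 22.4 kcal/mol in electronic energy above the reactant at its lowest located minimum at PBE0-D3(BJ)/def2-TZVP//B3LYP-D3(BJ)/def2-SVP in the gas phase. Its end point comes with a reaction energy that comes to -22.9 kcal/mol in electronic energy between the reactant and the product, each at its lowest located minimum at PBE0-D3(BJ)/def2-TZVP//B3LYP-D3(BJ)/def2-SVP in the gas phase. Once more the barrier goes beside the one from the geometry's own level: from B3LYP-D3(BJ)/def2-SVP to PBE0-D3(BJ)/def2-TZVP//B3LYP-D3(BJ)/def2-SVP the barrier, counted from the reactant at its lowest located minimum, moves by 0.4 kcal/mol: the two values count as about the same; both barriers are in electronic energy in the gas phase.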